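In `CS(=O)(=O)[N:6]=[N+:7]=[N-:4].O=C(C(F)(F)F)[CH:9]=[CH2:2]>>CS(=O)(=O)[N:6]1[N:7]=[N:4][CH2:2][C@@H:9]1C(=O)C(F)(F)F`, the bonds to be made are N6-C9 and N4-C2. No bond is drawn as breaking outright, yet C9-C2 drops to a single bond and N6-N7 drops to a single bond. N7-N4 is drawn double on both sides, so the drawing alone leaves its course open. As drawn, from left to right, this step is a 1,3-dipolar cycloaddition of an azide to an alkene. Partner A is `CS(=O)(=O)[N:6]=[N+:7]=[N-:4]`, which bears N4, N6 and N7, and partner B is `[CH2:2]=[CH:9]C(=O)C(F)(F)F`, which bears C2 and C9.

Next come the surroundings of the reacting atoms. N6 carries the methanesulfonyl group, while N4, at the other end of the chain of three nitrogens, carries no substituent. On the alkene, C9 bears a carbonyl group that in turn carries a trifluoromethyl group, and C2 is a bare methylene end. N6-C9 thus joins the two substituted atoms, and N4-C2 joins the nitrogen terminus to the methylene end. The product ring has five atoms: N6, N7, N4, C2 and C9.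

The drawing leaves several matters open. How long are the two new contacts at the transition state, and where between reactant and product does that structure lie? What does each partner pay to reach it?

The optimised transition state has N6-C9 at 2.15 Å and N4-C2 at 1.96 Å at the transition state. This saddle point carries a single imaginary frequency of 445i cm-1, and the path runs in one stage. Bond orders are Wiberg bond orders in the IAO basis and charges are IAO charges, at B3LYP-D3(BJ)/def2-SVP. How far has each forming bond come? In the calculation, N6-C9 stands at 34% of its change in bond order at the transition state, and N4-C2 stands at 48% of its change in bond order. In absolute terms, the bond order of N6-C9 at the transition state, 0.33, is smaller than that of N4-C2, 0.48. Within the partners themselves, the same structure has a bond order of 1.40 for N6-N7 at the transition state, a bond order of 1.42 for C9-C2 and a bond order of 2.08 for N7-N4. As for its place on the path, on average the two forming bonds stand at 41% of their change in bond order, and this is a central transition state.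

Only now do energies enter. Energies are given in free energy (harmonic, 1 atm) at ωB97M-V/def2-TZVP//B3LYP-D3(BJ)/def2-SVP in the gas phase and a barrier is counted from the complex of the two partners, unless something else is named. How high is the climb to this transition state? The calculation gives a barrier that comes to 28.5 kcal/mol in free energy (harmonic, 1 atm) above the complex of the two partners at ωB97M-V/def2-TZVP//B3LYP-D3(BJ)/def2-SVP in the gas phase.

What does it cost to bend each partner into its shape at the saddle point? Here the electronic distortion energy of partner A at B3LYP-D3(BJ)/def2-SVP in the gas phase, 27.7 kcal/mol, is larger than that of partner B, 8.5 kcal/mol. Set against that cost is an electronic interaction energy of -25.3 kcal/mol between the two distorted partners at the transition state at B3LYP-D3(BJ)/def2-SVP in the gas phase.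

Where does the step end? In the ring that results, the computed structure has an N6-C9 distance of 1.47 Å at the product end of the path and an N4-C2 distance of 1.48 Å. For the whole step, the calculation has a reaction energy that comes to -13.9 kcal/mol in free energy (harmonic, 1 atm) between the minima at the two ends of the path at ωB97M-V/def2-TZVP//B3LYP-D3(BJ)/def2-SVP in the gas phase.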